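`O=[c:8]1[o:6][c:5](-c2ccccc2)[n:9][n:4]1-c1ccc(Br)cc1`

The starting ring carries a bromophenyl group on N4, with the bromine para to the nitrogen, and an unsubstituted phenyl group on C5: `O=[c:8]1[o:6][c:5](-c2ccccc2)[n:9][n:4]1-c1ccc(Br)cc1>>O=[C:8]=[O:6].Brc1ccc([N-:4][N+:9]#[C:5]c2ccccc2)cc1`. Walk round the five-membered ring and you meet C8, O6, C5, N9 and N4 in turn, then come back to C8. C8 is the carbonyl carbon, and it is bonded to both O6 and N4, so it sits between the ring oxygen and the nitrogen that holds the bromophenyl group. C5 is the other ring carbon; it holds the phenyl group and is bonded to O6 on one side and N9 on the other. N4 and N9 are neighbours, and the bond between them is drawn single on both sides of the arrow.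

Now read the right-hand side. One fragment is carbon dioxide, built from C8, its carbonyl oxygen and O6. The ring has to give up that unit, so two bonds break: C5-O6 and N4-C8. The other fragment keeps the whole chain from the bromophenyl group through N4 and N9 to C5 and its phenyl group. It is drawn as a nitrile imine, with a formal negative charge on N4 and a formal positive charge on N9, and with a triple bond joining N9 to C5. O6 starts out singly bonded to two ring carbons and ends up on C8 alone, where C8-O6 rises to a double bond. Neither aryl ring takes part in any bond that changes.

How high is the pass that takes this ring apart?

Energies are electronic, at B3LYP-D3(BJ)/def2-SVP; the barrier is counted from the minimum at the reactant end of the path; each number in a solvent rests on single points at the gas-phase geometries and is set against the gas phase; 0.5 kcal/mol or less counts as about the same. For the ring to give up carbon dioxide, the calculation finds a barrier of 53.3 kcal/mol in the gas phase. For acetonitrile, the conductor-like model lowers the barrier by 2.7 kcal/mol; SMD lowers it by 2.4 kcal/mol. For toluene, the conductor-like model lowers the barrier by 1.4 kcal/mol; SMD lowers it by 1.1 kcal/mol. Acetonitrile leaves the barrier 1.3 kcal/mol below where toluene leaves it, both in the conductor-like model. Charges are IAO charges. The labelled atoms are, as drawn, the ring carbons C5 and C8, the ring oxygen O6 and the ring nitrogens N4 and N9, and the bonds that change at them are C5-O6 and N4-C8, which break, and C5-N9 and C8-O6, which gain bond order. The labelled atoms bear about as much charge, whatever its sign, at the transition state as at the reactant end of the path. Take 100 steps computed alike whose labelled atoms bear about as much charge, signs aside, at the transition state: acetonitrile in the conductor-like model lowers the barrier in 46 of them, leaves it about the same in 36 and raises it in 18; this step is among the 46 with the lower barrier; in SMD acetonitrile lowers this step's barrier.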